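`C#[C:2][CH2:8][C:7](N)=[O:3]`

One bond to make, O3-C2, and one to break, C8-C2: that is the task set by this step, `C#[C:2][CH2:8][C:7](N)=[O:3]>>C#[C:2][O:3][C:7](N)=[CH2:8]`. The steps of its class are taken from two public data sets and computed anew: those in which the same pattern of bonds between the same elements forms, breaks and changes in order.

What are you looking at on the left? The reactant, `C#[C:2][CH2:8][C:7](N)=[O:3]`, is a primary amide whose chain carries a terminal alkyne. Take its reacting atoms one at a time. C2 is the inner carbon of the alkyne: it has a triple bond to the end carbon, which carries one hydrogen, and a single bond to C8. C8 is a methylene carbon with two hydrogens, and it links C2 to C7. C7 is the carbonyl carbon: it bears the amino group and has a double bond to O3. O3 has C7 as its one partner.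

Where does the ethynyl group go? It leaves C8 and ends up on O3. So C8-C2 breaks and O3-C2 forms, while C7-C8 rises to a double bond and C7-O3 drops to a single bond. Does anything else change in the drawing? The triple bond stays on C2, the amino group stays on C7, and each hydrogen stays on its own carbon. Neither drawn molecule contains a ring. At the saddle point, the reacting atoms form a ring of four atoms: C2, C8, C7 and O3.

And what is new in the product, `C#[C:2][O:3][C:7](=[CH2:8])N`? It is an ethynyl ether: O3 now bears C2 as well as C7, and C8 is now a methylene end, joined by a double bond to C7.

Both barriers are electronic energies in the gas phase, counted from the minimum at the reactant end of the path, on geometries from B3LYP-D3(BJ)/def2-SVP. This step's barrier is 88.3 kcal/mol at M06-2X/def2-TZVP and 87.6 kcal/mol at ωB97M-V/def2-TZVP: it moves by -0.7 kcal/mol. In its class, 241 steps computed alike, the same change comes to -0.4 kcal/mol in the median and to between -1.3 kcal/mol and +0.7 kcal/mol in eight of ten: this step lies inside that span. The class's median move, -0.4 kcal/mol, is small: what counts on a next step of this class computed alike is the allowance: the barrier at M06-2X/def2-TZVP with the median added came within 1.1 kcal/mol of the barrier at ωB97M-V/def2-TZVP in eight of ten or more of these steps. This step's own sum, 87.9 kcal/mol, misses its barrier at ωB97M-V/def2-TZVP by 0.3 kcal/mol: within the allowance; without the median added the miss is 0.7 kcal/mol; this step is itself among the 241 steps counted.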